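`CC(C)[C:7](=[CH2:4])[CH2:2][N+:8](C)(C)[O-:5]>>CC(C)[C:7]([CH2:4][O:5][N:8](C)C)=[CH2:2]`

`CCC(=O)[C:7](=[CH2:4])[CH2:2][N+:8](C)(C)[O-:5]>>CCC(=O)[C:7]([CH2:4][O:5][N:8](C)C)=[CH2:2]`

The two reactions drawn here belong to one class: read from left to right, each is a [2,3]-Meisenheimer rearrangement of an allylic amine oxide.

Same in both members: a tertiary amine oxide carrying an allyl chain. N8 bears two methyl groups, the formally negative O5 and C2, and it carries the formal positive charge. C2 is a methylene joined to C7, and C7 is double-bonded to the terminal methylene C4. The five atoms C4, C7, C2, N8 and O5 make one open chain, with C4 and O5 at its two ends. In each reaction the new C4-O5 bond forms and C2-N8 breaks. C7-C2 rises to a double bond and C4-C7 drops to a single bond. The one group that differs sits on C7. In the isopropyl member it is an isopropyl group, joined through the carbon that carries its two methyl groups. In the propanoyl member it is a propanoyl group, a ketone joined through its carbonyl carbon, with an ethyl group on the far side of that carbon. C7 is the middle carbon of the allyl unit: it takes part in neither the bond that forms nor the bond that breaks, and it is the direct neighbour of C2 and C4, the carbons that do. Each product is a neutral hydroxylamine ether: O5 stands between C4 and N8, N8 keeps its two methyl groups, C2 is the terminal methylene, and the group on C7 is untouched.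

One set of geometries, from B3LYP-D3(BJ)/def2-SVP, serves both kinds of energy, and the harmonic frequencies come from there too; which barrier is the lower is said only for gaps over 1.0 kcal/mol; the barriers are given at B3LYP-D3(BJ)/def2-SVP, in the gas phase, all of them; the two barriers have the same kind of zero: the reactant at its lowest located minimum; for the free energies every molecule counts as an ideal gas at 1 atm and 298.15 K.

The isopropyl member's barrier stands at 14.3 kcal/mol and the propanoyl member's at 10.0 kcal/mol in electronic energy; the propanoyl member's is the lower by 4.3 kcal/mol.

In free energy, the isopropyl member has a barrier of 12.1 kcal/mol and the propanoyl member one of 9.6 kcal/mol: the propanoyl member has the lower barrier, by 2.5 kcal/mol.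

From electronic energy to free energy the isopropyl member's barrier moves by -2.2 kcal/mol and the propanoyl member's by -0.4 kcal/mol; with its sign, as the propanoyl member's barrier less the isopropyl member's, the gap reads -4.3 kcal/mol and then -2.5 kcal/mol: a move of 1.8 kcal/mol.

With 196 pairs of 103 reactions of this class counted, barriers move by 1.2 kcal/mol in the median, gaps by 0.6 kcal/mol, each taken without its sign; in eight of ten pairs the gap moves by 1.0 kcal/mol at most; where the gap is called in electronic energy, in 110 pairs, the order holds in free energy in 94, turns in none and is too close to call in 16; the class's count takes in this pair too.

If a further pair of this class is in question, the gap in free energy is estimated as the gap in electronic energy, plus or minus 1.0 kcal/mol in eight cases of ten; against a gap's 0.6 kcal/mol, a barrier's own median move is 1.2 kcal/mol: twice as much or more; the 1.0 kcal/mol comes from the spread of the gaps' moves and says nothing of the error of the harmonic treatment.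

With 1.8 kcal/mol, the move of this pair's gap lies beyond the allowance of 1.0 kcal/mol; the order of the two holds, with the propanoyl member the lower in electronic energy as in free energy.

How often such an estimate holds was counted on some computed cases of the class; for further cases it may hold less often.

With the geometries unchanged, a better level, ωB97M-V/def2-TZVP, gives electronic barriers of 25.0 kcal/mol for the isopropyl member and 17.3 kcal/mol for the propanoyl member.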